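The reactant `[CH3:1][c:2]1[cH:4][o:5][c:8](N)[cH:10]1` is a five-membered ring made up of O5, C4, C2, C10 and C8. An amino group sits on C8, next to the ring oxygen. A methyl group, whose carbon is C1, sits on C2, and H1 is one of its hydrogens. C4 lies between O5 and C2 and carries one hydrogen of its own. The product `N[C:8](=[O:5])[CH:10]=[C:2]1[CH2:4][CH2:1]1` has no oxygen in a ring. O5 is the carbonyl oxygen of an amide at C8, C10 is joined to C2 by a double bond, and C2, C4 and C1 make up a three-membered ring. Written with labels, the step is `N[c:8]1[o:5][cH:4][c:2]([CH3:1])[cH:10]1>>N[C:8](=[O:5])[CH:10]=[C:2]1[CH2:4][CH2:1]1`. To get from one structure to the other, C4-O5 breaks and C1-H1 breaks, while C1-C4 forms and C4-H1 forms. C1 gives up H1 to the same carbon to which it becomes bonded.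

The forecaster reasoned that these four changes fall into two groups. It pictured the loss of the carbon-oxygen bond as an opening of the ring that would leave C4 as a carbene-like carbon beside a new amide carbonyl. The other three changes should then amount to an insertion of that carbon into a methyl carbon-hydrogen bond. The forecaster assumed that such an insertion would cost essentially nothing once the carbene-like carbon exists. From this it inferred that the single saddle point would belong to the ring opening, that the closure of the small ring and the hydrogen shift would come afterwards, and that the path would run in two stages. The forecaster thought that opening the ring and leaving C4 divalent would be costly, and it expected the amino group and the neighbouring double bond to ease this cost only in part. The saddle point was expected to sit around the middle of the bond changes.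

Two conventions are needed for following the path: bond orders are Wiberg bond orders in the IAO basis, and unless something else is named, an energy here is an electronic energy at B3LYP-D3(BJ)/def2-SVP in the gas phase, and a barrier is counted from the minimum at the reactant end of the path. The place to look at the outset is the ring bond at the oxygen, beside the methyl group: at 27% of the stretch of the path in which the bonds change the electronic energy at B3LYP-D3(BJ)/def2-SVP in the gas phase is 52.6 kcal/mol above the minimum at the reactant end of the path, with C4-H1 at 2.49 Å (bond order 0.01), C1-C4 at 2.43 Å (0.04), C1-H1 at 1.10 Å (0.96), C4-O5 at 2.14 Å (0.49). As to the sequence, the blind forecast that C4-O5 would change before C1-C4 along the path holds: along the path C1-C4 lags behind C4-O5. The next thing to look at is H1 between its two carbons, and the distance from C1 to C4: at 74% of the stretch of the path in which the bonds change the electronic energy at B3LYP-D3(BJ)/def2-SVP in the gas phase is 76.1 kcal/mol above the minimum at the reactant end of the path, with C4-H1 at 1.62 Å (bond order 0.18), C1-C4 at 1.93 Å (0.33), C1-H1 at 1.15 Å (0.75), C4-O5 at 2.82 Å (0.06). The methyl carbon takes part in two of the changes, and along the path C1-C4 and C1-H1 change together. Where does the top of the path lie? In the calculation the transition state comes at 81% of the stretch of the path in which the bonds change. The forecast that the saddle point would belong to the ring opening does not hold: before it is reached, C4-O5 is all but broken and the insertion is already under way. The blind forecast that the transition state would be central holds: judged by how far the bond changes have come, the transition state is central. On the shape of the profile, the forecast that the path would run in two stages does not hold: the path runs in one stage. The climb to the saddle point comes out as a barrier of 78.0 kcal/mol in electronic energy above the minimum at the reactant end of the path at B3LYP-D3(BJ)/def2-SVP in the gas phase. A single-point energy on the same geometries yields a barrier of 76.7 kcal/mol in electronic energy above the minimum at the reactant end of the path at ωB97M-V/def2-TZVP//B3LYP-D3(BJ)/def2-SVP in the gas phase. For the height itself, the blind forecast of 62.0 kcal/mol for the barrier in electronic energy above the minimum at the reactant end of the path at B3LYP-D3(BJ)/def2-SVP in the gas phase came out 16.0 kcal/mol too low.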